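At the reactant end of the path the molecule is one open chain of eight carbon atoms, and the reaction as drawn is `F/[CH:1]=[CH:3]/[CH:6]=[CH:10]\[CH:8]=[CH:5]/[CH:9]=[CH2:2]>>F[C@@H:1]1[CH2:2]\[CH:9]=[CH:5]/[CH:8]=[CH:10]\[CH:6]=[CH:3]/1`. Read along the chain, the atoms run C1, C3, C6, C10, C8, C5, C9, C2. C1 bears the fluorine and one hydrogen, and C2 is a methylene end. The drawing has double bonds at C3-C1, C10-C6, C5-C8 and C2-C9, with single bonds at C6-C3, C8-C10 and C9-C5 between them. One new bond forms, C2-C1, and it joins the two ends of the chain. The drawn product has a ring of eight carbon atoms. On the product side C3-C1, C10-C6, C5-C8 and C2-C9 each drop to a single bond, and C6-C3, C8-C10 and C9-C5 each rise to a double bond. C1 and C2 are then saturated ring carbons, C1 with the fluorine and C2 as a methylene group, and the six other ring atoms each keep one hydrogen, joined by alternating double and single bonds.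

The step drawn here, read from left to right, is an 8 pi electrocyclic ring closure of an octatetraene. The overall barrier would be counted from the lowest conformer of the tetraene; the reactant end of the computed path is a coiled form of the chain that lies above that conformer, so the small height over that end is not the overall barrier of the reaction.

In what comes next, unless something else is named, barriers are counted from the minimum at the reactant end of the path and given in electronic energy, in the gas phase, at B3LYP-D3(BJ)/def2-SVP, and by bond order is meant the Wiberg bond order in the IAO basis. What the drawing leaves open is where the transition state lies on the path, how far the bond change has come there, and how high the barrier stands.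

Where does the transition state lie? The transition state lies at 33% of the stretch of the path in which the bonds change. The atoms to look at there are C2 and C1: the point at 33% of the stretch of the path in which the bonds change has an electronic energy at B3LYP-D3(BJ)/def2-SVP in the gas phase of 2.6 kcal/mol above the minimum at the reactant end of the path, with 2.32 Å for C2-C1 (bond order 0.29). How far has the bond change come at that point? Judged by how far the bond change has come at the transition state, 26% (under 40% early, over 60% late), the transition state is early; the per cent of the stretch says where it lies on the way, which is another measure. How high is the barrier? The calculation gives a barrier of 2.6 kcal/mol at B3LYP-D3(BJ)/def2-SVP in the gas phase, in electronic energy, above the minimum at the reactant end of the path. Beside it stands a barrier of 6.3 kcal/mol at ωB97M-V/def2-TZVP//B3LYP-D3(BJ)/def2-SVP in the gas phase, in electronic energy, above the minimum at the reactant end of the path. The path runs in one stage.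

By which point has the new bond C2-C1 made half of its change? C2-C1 has made half of its change by 48% of the stretch of the path in which the bonds change. Then the bond to read is again C2-C1: the point at 100% of the stretch of the path in which the bonds change has an electronic energy at B3LYP-D3(BJ)/def2-SVP in the gas phase of 17.9 kcal/mol below the minimum at the reactant end of the path, with 1.58 Å for C2-C1 (bond order 0.93). From the point at 100% of that stretch the energy has 4.2 kcal/mol yet to fall to the minimum at the product end of the path. The step has a reaction energy of -22.1 kcal/mol at B3LYP-D3(BJ)/def2-SVP in the gas phase, in electronic energy, between the minima at the two ends of the path.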